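`C[C:4]#[N+:6][S-:9].[CH:3]#[CH:2]>>C[c:4]1[n:6][s:9][cH:2][cH:3]1`

`[CH:4]#[N+:6][S-:9].[CH:3]#[CH:2]>>[cH:4]1[n:6][s:9][cH:2][cH:3]1`

Read from left to right, both reactions drawn here are of one class: each is a 1,3-dipolar cycloaddition of a nitrile sulfide to an alkyne.

The single change between the two structures lies on C4: the methyl member carries a methyl group there, and the hydrogen member carries a hydrogen atom. In both members the nitrile sulfide is a chain of three atoms, with C4 triply bonded to N6, a formal positive charge on N6 and a formal negative charge on S9. Its partner in both is ethyne, with a triple bond between C2 and C3. Two bonds form, C4-C3 and S9-C2, and no bond breaks as drawn. The varied group therefore stands directly on an atom that gains a bond. Each product is an isothiazole, a five-membered ring holding one nitrogen atom and one sulfur atom. The ring runs through C4, N6, S9, C2 and C3. The hydrogen member gives the unsubstituted isothiazole, and the methyl member gives the isothiazole with its methyl group on C4.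

Two barriers that lie 1.0 kcal/mol or less apart count as too close to call; the barriers are told in electronic energy, in the gas phase; the two barriers have one kind of zero: the separated molecules; the energies at both levels rest on the geometries optimised at B3LYP-D3(BJ)/def2-SVP.

The methyl member's barrier stands at 11.2 kcal/mol and the hydrogen member's at 9.7 kcal/mol at B3LYP/def2-SVP; the hydrogen member's is the lower by 1.5 kcal/mol.

At B3LYP-D3(BJ)/def2-SVP the barrier is 6.3 kcal/mol for the methyl member and 5.6 kcal/mol for the hydrogen member; at 0.7 kcal/mol apart the two are too close to call.

The barriers move by -4.9 kcal/mol for the methyl member and by -4.1 kcal/mol for the hydrogen member between B3LYP/def2-SVP and B3LYP-D3(BJ)/def2-SVP; the gap between the two, counted as the hydrogen member's barrier less the methyl member's, changes from -1.5 kcal/mol to -0.7 kcal/mol, by 0.8 kcal/mol.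

With 312 pairs of 247 reactions of this class counted, the median size of a barrier's move is 7.7 kcal/mol, that of a gap's move 0.3 kcal/mol; 0.8 kcal/mol or less holds for eight of ten gaps; among the 111 pairs with a called gap at B3LYP/def2-SVP the order is the same at B3LYP-D3(BJ)/def2-SVP for 79, the other way round for 5 and too close to call for 27; this pair is among those counted.

If a further pair of this class is in question, the gap at B3LYP/def2-SVP carries over to B3LYP-D3(BJ)/def2-SVP as it is, within 0.8 kcal/mol in eight cases of ten; a single barrier is another matter: its median move, 7.7 kcal/mol, is at least twice the gap's, 0.3 kcal/mol; the 0.8 kcal/mol comes from the spread of the gaps' moves and holds nothing of the error of either level.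

Here the gap moves by 0.8 kcal/mol and so lies within the 0.8 kcal/mol that eight of ten keep; the hydrogen member has the lower barrier at B3LYP/def2-SVP; at B3LYP-D3(BJ)/def2-SVP the two are too close to call.

How often such an estimate holds was counted on some computed cases of the class; for further cases it may hold less often.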